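What does this alkyne do with the sulfenic acid, and how high is the barrier of that step?

Start with what stands on the reacting atoms. In `[CH:4]#[C:8]C(C)(C)C(C)=O` the alkyne is terminal: C4 carries one hydrogen, and C8 carries a quaternary carbon that bears two methyl groups and an acetyl group. In `C[S:6][OH:1]` the sulfur S6 carries a methyl group and the hydroxyl oxygen O1, and O1 carries the hydrogen H1. The step as drawn is `CC(=O)C(C)(C)[C:8]#[CH:4].C[S:6][OH:1]>>CC(=O)C(C)(C)[C:8](=[CH2:4])[S@@:6](C)=[O:1]`.

The step drawn here, read from left to right, is a syn addition of a sulfenic acid to an alkyne over five centres, giving the vinyl sulfoxide.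

Take the hydrogen to begin with: H1 passes from O1 to C4, where the O1-H1 bond breaks and the C4-H1 bond forms. At the other alkyne carbon, the C8-S6 bond forms. C4-C8, a triple bond in the alkyne, is a double bond in the product `[CH2:4]=[C:8]([S@@:6](C)=[O:1])C(C)(C)C(C)=O`. The new alkene ends in a methylene group: C4 now bears two hydrogens, the former H1 among them, and C8 bears the sulfur and the quaternary carbon. S6 now bears the methyl group, C8 and O1, with O1 doubly bonded to it as the sulfoxide oxygen.

Barriers from the separated molecules, in electronic energy, in the gas phase, on geometries optimised at B3LYP-D3(BJ)/def2-SVP. +2.6 kcal/mol: by so much this step's barrier moves from B3LYP-D3(BJ)/def2-SVP, 4.8 kcal/mol, to B3LYP-D3(BJ)/def2-TZVP, 7.4 kcal/mol. Among the 338 steps of its class computed alike the median move is +1.7 kcal/mol; between +1.2 kcal/mol and +2.8 kcal/mol lie eight of ten: this step lies inside that span. The B3LYP-D3(BJ)/def2-TZVP barrier of a next step computed alike is estimated from its B3LYP-D3(BJ)/def2-SVP barrier by adding the class's median, and 1.1 kcal/mol is the allowance: in the class itself that held for eight of ten or more of the steps. With nothing added this step's barriers at B3LYP-D3(BJ)/def2-SVP and at B3LYP-D3(BJ)/def2-TZVP lie 2.6 kcal/mol apart; the sum comes to 6.5 kcal/mol with the median, 0.9 kcal/mol away: within the allowance. This step belongs to the 338 steps counted.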